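The bonds to be made and broken can be read off the labelled reaction `N#C[C:7](=[CH2:3])[CH-:8][N+:2]#[C:1]c1ccco1>>N#C[C:7]1=[CH:8][N:2]=[C:1](c2ccco2)[CH2:3]1`. C1-C3 has to form, and no bond breaks. C7-C3 drops to a single bond, and C8-C7 rises to a double bond. C1-N2 is drawn triple on the left and double on the right.

On the left stands an open chain. The atoms C1, N2, C8, C7 and C3 make up this chain, and C1 and C3 are its two ends. C1 carries the furan ring and is triple-bonded to N2. N2 bears the formal positive charge. C8 bears the formal negative charge and one hydrogen. C7 carries the cyano group, and C3 is a methylene end with two hydrogens.

On the right the formal charges are gone. The furan ring stands on C1 and the cyano group on C7, as before. C8 keeps its one hydrogen, and C3 keeps its two. C3 is now bonded to both C1 and C7. The product as drawn contains a five-membered ring with one nitrogen atom in it.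

As drawn, from left to right, this step is a 1,5-electrocyclisation of a C-vinyl nitrile ylide.

Three things stay open: where the transition state lies, how high it stands, and how far C1-C3 has come there. Energies and bond orders now enter. Unless something else is named, barriers are counted from the minimum at the reactant end of the path and given in electronic energy, in the gas phase, at B3LYP-D3(BJ)/def2-SVP. By bond order is meant the Wiberg bond order in the IAO basis, by charge the IAO charge.

How far apart are C1 and C3 near the start of the stretch in which the bonds change? In the calculation, 2% of the way along the stretch of the path in which the bonds change, the electronic energy at B3LYP-D3(BJ)/def2-SVP in the gas phase lies 7.9 kcal/mol above the minimum at the reactant end of the path; C1-C3 measures 2.76 Å (bond order 0.15).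

Where does the transition state lie? 31% of the stretch of the path in which the bonds change lies before the transition state.

How high does the path go at that transition state? The climb comes out as a 10.7 kcal/mol barrier above the minimum at the reactant end of the path, in electronic energy at B3LYP-D3(BJ)/def2-SVP in the gas phase. Beside it stands an 8.2 kcal/mol barrier above the minimum at the reactant end of the path, in electronic energy at ωB97M-V/def2-TZVP//B3LYP-D3(BJ)/def2-SVP in the gas phase. The path has a single stage.

How far has C1-C3 come at the transition state? At the transition state the forming bond stands at 24% of its change in bond order; under 40% counts as early and over 60% as late, so it is early; the per cent of the stretch measures something else, the place on the way.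

At what point of the stretch is C1-C3 at the midpoint of its change? C1-C3 reaches half of its change at 50% of the stretch of the path in which the bonds change.

The atoms to look at next are C1 and C3 again, and 74% of the way along the stretch of the path in which the bonds change, the electronic energy at B3LYP-D3(BJ)/def2-SVP in the gas phase lies 7.6 kcal/mol below the minimum at the reactant end of the path; C1-C3 measures 1.93 Å (bond order 0.80). The path goes on beyond the point at 74% of that stretch: the energy there is still 38.2 kcal/mol above the minimum at the product end of the path. The step has a -45.8 kcal/mol reaction energy between the minima at the two ends of the path, in electronic energy at B3LYP-D3(BJ)/def2-SVP in the gas phase.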